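`Cc1cc(Cl)c[c:9]([N:2]=[N+:7]=[N-:5])[n:3]1`

The azide group sits on C9, and the ring nitrogen N3 is the neighbouring ring atom. The methyl group stands on the other ring carbon next to N3, and the chlorine stands on the ring carbon opposite N3. The azide chain runs from C9 through N2 and N7 to N5, so N5 is its free end. The step as drawn is `Cc1cc(Cl)c[c:9]([N:2]=[N+:7]=[N-:5])[n:3]1>>Cc1cc(Cl)c[c:9]2[n:2][n:7][n:5][n:3]12`.

The step drawn here, read from left to right, is an azide-tetrazole ring closure.

A new N3-N5 bond forms. The product carries a five-membered ring of four nitrogens and one carbon, fused to the six-membered ring.

One would expect the methyl group to end up close to N5 in the product, and that contact should disfavour the closed form and nudge the barrier up. The forecaster reasoned that the chlorine would pull electron density out of the ring and leave N3 a poorer partner for N5, which should also lean toward the open azide and a raised barrier. The forecaster reasoned that the new ring would bring a stabilisation of its own against these two effects. The forecaster concluded that the lack of a polar medium would keep the advantage of the closed form small. It reasoned that the barrier would come from reorganising the azide bonds and bringing two nitrogen lone pairs together.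

Unless something else is named, barriers are counted from the reactant at its lowest located minimum and given in electronic energy, in the gas phase, at ωB97M-V/def2-TZVP//B3LYP-D3(BJ)/def2-SVP. The calculation gives a 19.8 kcal/mol barrier at ωB97M-V/def2-TZVP//B3LYP-D3(BJ)/def2-SVP in the gas phase, in electronic energy, above the reactant at its lowest located minimum. The blind forecast of 23.0 kcal/mol for the barrier in electronic energy above the reactant at its lowest located minimum at ωB97M-V/def2-TZVP//B3LYP-D3(BJ)/def2-SVP in the gas phase turned out 3.2 kcal/mol too high.

Now the kinds of energy, starting from that bare electronic figure. Adding the vibrations' zero-point term leaves a 19.4 kcal/mol barrier at ωB97M-V/def2-TZVP//B3LYP-D3(BJ)/def2-SVP in the gas phase, in electronic energy with zero-point energy, above the reactant at its lowest located minimum. The next kind brings an 18.7 kcal/mol barrier at ωB97M-V/def2-TZVP//B3LYP-D3(BJ)/def2-SVP in the gas phase, in enthalpy, above the reactant at its lowest located minimum. Going on to the harmonic treatment, the saddle point stands at a 20.4 kcal/mol barrier at ωB97M-V/def2-TZVP//B3LYP-D3(BJ)/def2-SVP in the gas phase, in free energy (harmonic, 1 atm), above the reactant at its lowest located minimum.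

The treatment of low modes after Grimme gives each vibration an entropy between that of a harmonic oscillator and that of a free rotor, the closer to the rotor the softer the vibration, while zero-point energy and enthalpy stay harmonic. With that treatment the saddle point stands at a 20.1 kcal/mol barrier at ωB97M-V/def2-TZVP//B3LYP-D3(BJ)/def2-SVP in the gas phase, in free energy (low modes after Grimme, 1 atm), above the reactant at its lowest located minimum. The other standard state brings a 20.4 kcal/mol barrier at ωB97M-V/def2-TZVP//B3LYP-D3(BJ)/def2-SVP in the gas phase, in free energy (harmonic, 1 M), above the reactant at its lowest located minimum, and the low-mode treatment there brings a 20.1 kcal/mol barrier at ωB97M-V/def2-TZVP//B3LYP-D3(BJ)/def2-SVP in the gas phase, in free energy (low modes after Grimme, 1 M), above the reactant at its lowest located minimum.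

Now the same structures, taken to other methods. The barrier in electronic energy above the reactant at its lowest located minimum in the gas phase, always with the saddle point and the minima on both sides as optimised at B3LYP-D3(BJ)/def2-SVP, comes to 20.1 kcal/mol at B3LYP-D3(BJ)/def2-SVP, 18.3 kcal/mol at B3LYP/6-31G(d), 22.3 kcal/mol at M06-2X/6-311+G(d,p), 21.5 kcal/mol at ωB97X-D/def2-SVP and 19.8 kcal/mol at ωB97M-V/def2-TZVP. Measured against the method used for the geometries, from B3LYP-D3(BJ)/def2-SVP to B3LYP/6-31G(d)//B3LYP-D3(BJ)/def2-SVP the barrier, counted from the reactant at its lowest located minimum, falls by 1.8 kcal/mol; both barriers are in electronic energy in the gas phase. Next, from B3LYP-D3(BJ)/def2-SVP to M06-2X/6-311+G(d,p)//B3LYP-D3(BJ)/def2-SVP the barrier, counted from the reactant at its lowest located minimum, rises by 2.2 kcal/mol; both barriers are in electronic energy in the gas phase. And from B3LYP-D3(BJ)/def2-SVP to ωB97X-D/def2-SVP//B3LYP-D3(BJ)/def2-SVP the barrier, counted from the reactant at its lowest located minimum, rises by 1.4 kcal/mol; both barriers are in electronic energy in the gas phase.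

That leaves the balance between the two ends of the step. The blind forecast of -3.0 kcal/mol for the reaction energy in electronic energy between the reactant and the product, each at its lowest located minimum at ωB97M-V/def2-TZVP//B3LYP-D3(BJ)/def2-SVP in the gas phase turned out 1.8 kcal/mol too high, which counts as a hit. The step carries a -4.8 kcal/mol reaction energy at ωB97M-V/def2-TZVP//B3LYP-D3(BJ)/def2-SVP in the gas phase, in electronic energy, between the reactant and the product, each at its lowest located minimum. The ring closure has a -4.8 kcal/mol reaction energy at ωB97M-V/def2-TZVP//B3LYP-D3(BJ)/def2-SVP in the gas phase, in electronic energy, between the minima at the two ends of the path. The path ends on a 0.4 kcal/mol reaction energy at B3LYP-D3(BJ)/def2-SVP in the gas phase, in electronic energy, between the minima at the two ends of the path.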